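I start with the drawing: `CC(=O)O[C:6]([CH-:8][N+:5](C)=[CH2:9])=[C:10](C)[CH3:3]>>CC(=O)O/[C:6](=[CH:8]/[N:5](C)[CH3:9])[C:10](C)=[CH2:3]`. C6 carries an acetoxy group and is double-bonded to C10. C10 carries two methyl groups, and C3 is the carbon of one of them. C8 is bonded to C6 and to N5, and it bears the formal negative charge. N5 bears the formal positive charge, a methyl group and a double bond to the methylene carbon C9.

As drawn, from left to right, this step is a [1,6] shift of hydrogen from a methyl group, cis to the dipole on the far carbon of the vinyl group, to the methylene end of a vinyl azomethine ylide, giving an N-methyl-1-aminodiene.

Now the bonds. H3-C3 breaks and H3-C9 forms. One hydrogen moves, and the skeleton has to answer. C3-C10 rises to a double bond. C6-C8 rises to a double bond. C10-C6 drops to a single bond. N5-C9 drops to a single bond. C9 ends as a second methyl group on N5, and the product has no formal charges.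

What do I still need? How long are the two bonds to H3 at the transition state? How far has each come? Where on the path does the saddle point lie? How high is the barrier, and where does the step end?

I take the two ends as my yardstick. The calculation has an H3-C3 distance of 1.11 Å at the reactant end of the path and an H3-C9 distance of 1.11 Å at the product end of the path. Now the saddle point. H3-C9 at the transition state, 1.51 Å, is longer than H3-C3, 1.29 Å.

For progress I need bond orders. The charges are IAO charges and the bond orders are of Wiberg's kind, in the IAO basis, at B3LYP-D3(BJ)/def2-SVP. I read an H3-C9 bond order of 0.36 at the transition state and an H3-C3 bond order of 0.57. H3-C9 has made 36% of its change in bond order, and H3-C3 has made 37% of its change in bond order. H3-C3 and H3-C9 are about equally far along at the transition state.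

Next, the skeleton. The two bonds headed for double order show a C3-C10 bond order of 1.26 at the transition state and a C6-C8 bond order of 1.37. The two headed for single order show a C10-C6 bond order of 1.42 and an N5-C9 bond order of 1.23. The saddle point is early, and along the path the bonds change in one stage.

Does the moving hydrogen change its charge on the way? I find 0.13 e on H3 at the reactant end of the path and 0.13 e on H3 at the transition state.

Now the height. Here the level is ωB97M-V/def2-TZVP//B3LYP-D3(BJ)/def2-SVP in the gas phase, energies are told in free energy (harmonic, 1 M) and a barrier is measured from the reactant at its lowest located minimum, save where something else is named. The climb comes out as a barrier of 6.6 kcal/mol at ωB97M-V/def2-TZVP//B3LYP-D3(BJ)/def2-SVP in the gas phase, in free energy (harmonic, 1 M), above the reactant at its lowest located minimum.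

Where does the step end? I arrive at a -21.3 kcal/mol reaction energy at ωB97M-V/def2-TZVP//B3LYP-D3(BJ)/def2-SVP in the gas phase, in free energy (harmonic, 1 M), between the reactant and the product, each at its lowest located minimum.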